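Student: How high is the barrier when `[H]/N=C\C(O)=C(\C)OC` falls apart into `[H]/N=C\OC` and `CC#CO`, and what does the saddle point look like?

Tutor: Let me begin with what a forecaster thought who saw nothing but the drawn structures. The forecaster pictured the methoxy oxygen sliding from one carbon to the imine carbon inside a cyclic array of four atoms. The forecaster reasoned that such a small ring cannot align its breaking and forming orbitals well, so the barrier should be very high. The forecaster thought that the hydroxyl and methyl groups would do little to ease this. The forecaster judged the hydroxyl-bearing alkyne an uncomfortable product, so the conversion should cost energy overall. From that cost the forecaster inferred a transition state that would look like the products. To the forecaster this meant that the old carbon-oxygen bond would be largely broken, and that the new one should be the somewhat shorter of the two.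

Now read the structures yourself, with the labels in `[H]/N=[CH:3]\[C:4](O)=[C:2](\C)[O:5]C>>[H]/N=[CH:3]\[O:5]C.C[C:2]#[C:4]O`. In the reactant the methoxy oxygen O5 sits on C2, C2 is double-bonded to C4, and C4 carries the hydroxyl group and the imine carbon C3. In the products O5 is bonded to C3, and C2 and C4 share a triple bond. C3-O5 forms. C4-C3 breaks. C2-O5 breaks. The four reacting atoms C2, C4, C3 and O5 make up a ring of four at the transition state.

What are the distances in that ring? The calculation gives C3-O5 at 1.58 Å and C4-C3 at 1.62 Å and C2-O5 at 2.09 Å at the transition state.

Distances alone do not say how much bonding is there, and for that we turn to bond orders. A word on definitions: charges are IAO charges and bond orders are Wiberg bond orders in the IAO basis, at B3LYP-D3(BJ)/def2-SVP on the data set's geometries. The calculation gives C3-O5 with a bond order of 0.69 at the transition state, C4-C3 with a bond order of 0.73 and C2-O5 with a bond order of 0.27. For the two breaking bonds side by side, the bond order of C2-O5 at the transition state, 0.27, is smaller than that of C4-C3, 0.73. The carbon-carbon bond that stays in the alkyne appears as C4-C2 with a bond order of 1.92 at the transition state.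

How far has each bond come? On the new bond, C3-O5 has made 64% of its change in bond order. On the two breaking bonds, C2-O5 has made 73% of its change in bond order, and C4-C3 has made 31% of its change in bond order. Set against the carbon-carbon bond, at the transition state, C3-O5 is further along than C4-C3, and at the transition state, C2-O5 is further along than C4-C3. Over all three, the three forming and breaking bonds have made 56% of their change in bond order on average at the transition state. The calculation also gives a synchronicity of 0.78 at the transition state.

Where does the charge sit in the ring? The calculation puts -0.40 e on O5 at the transition state, with 0.17 e on C3.

Now the energies, and a convention for them: what follows is electronic energy at B3LYP-D3/TZVP in the gas phase wherever nothing else is named, with each barrier counted from the reactant as the data set optimised it on its own. The RGD1 data set gives the energies, at B3LYP-D3/TZVP; ours, on the set's geometries, are the bond orders and charges, at B3LYP-D3(BJ)/def2-SVP; the set assigned the saddle point to this reaction with a trained classifier, and it reports no path followed from it at a DFT level. For the climb the calculation gives a barrier in electronic energy at B3LYP-D3/TZVP in the gas phase (above the reactant as the data set optimised it on its own) that comes to 84.1 kcal/mol. Between the two sides it gives a reaction energy of 36.6 kcal/mol in electronic energy at B3LYP-D3/TZVP in the gas phase (between the molecules of the two sides, each as the data set optimised it on its own). For the way back it gives a reverse barrier of 47.5 kcal/mol in electronic energy at B3LYP-D3/TZVP in the gas phase (above the separate products, each as the data set optimised it on its own).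

That leaves the comparison, item by item. On the barrier: the blind forecast of 62.0 kcal/mol for the barrier in electronic energy at B3LYP-D3/TZVP in the gas phase (above the reactant as the data set optimised it on its own) lies 22.1 kcal/mol under the calculated value. On the new carbon-oxygen bond: the blind forecast of 1.88 Å for C3-O5 at the transition state is 0.30 Å longer than the calculated value. On the old carbon-oxygen bond: the forecast of 1.98 Å for C2-O5 is 0.11 Å shorter than the calculated value and counts as a hit. On the position of the saddle point: the blind forecast that the transition state would be late does not hold: the transition state is central.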